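`C=[CH:9][N+:7]([O-:4])=[CH2:6]`

C9-O4 has to be made and C9-N7 has to be broken: where do you see that? Look at the reaction as drawn, `C=[CH:9][N+:7]([O-:4])=[CH2:6]>>C=[CH:9][O:4][N:7]=[CH2:6]`. The steps classed with this one are steps that start from one molecule, taken from a public data set and computed anew; they share one pattern of bonds with it: a carbon-oxygen bond forms and a carbon-nitrogen bond breaks. The sorting looks at the changing bonds and at which of them share an atom, at nothing beyond in the molecule; the members hold up to 10 non-hydrogen atoms.

Now read the left side with me. What is the reactant? It is a nitrone, an open-chain molecule of five non-hydrogen atoms, and it carries two formal charges. N7 has three neighbours, C9, O4 and C6, and it bears the formal positive charge. O4 has N7 as its one neighbour and bears the formal negative charge. What sits on C6? You find two hydrogens there, and a double bond to N7, which makes C6 a methylene end. And at C9? You find one hydrogen and a double bond to the terminal methylene carbon, the one non-hydrogen atom without a label, so C9 and that carbon form a vinyl group on N7.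

What about the right side? Both bonds that you named at the start meet at C9, so the vinyl group ends up on O4. The product is an open chain with a new carbon-oxygen bond: O4 now links C9 to N7, N7 has two neighbours, and every atom of the drawing is neutral.

Measured from the minimum at the reactant end of the path, the two barriers share one level, B3LYP-D3(BJ)/def2-SVP, which also gave geometries and harmonic frequencies; the gas counts as ideal, 1 atm, 298.15 K; in this class one molecule passes through the saddle point. A free energy of activation holds more than the electronic barrier: the changes in zero-point energy and thermal enthalpy, and the entropy change times minus the temperature. For this step the calculation gives 53.1 kcal/mol in electronic energy and 50.9 kcal/mol in free energy: its correction is -2.2 kcal/mol. 137 steps of the class are counted: their median correction is -2.3 kcal/mol, and four of five run from -3.4 kcal/mol to -0.6 kcal/mol; this step's correction lies inside that range. To estimate a further step of this class, take 2.3 kcal/mol off its electronic barrier and expect to be within 1.7 kcal/mol, as for at least four in five counted steps. 53.1 kcal/mol less 2.3 kcal/mol leaves 50.8 kcal/mol; computed: 50.9 kcal/mol; the gap, 0.1 kcal/mol, lies inside the margin.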